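Bonds to make and break in `C[N:6](O)[C:7](O)(O)[CH:2](N)[OH:8]>>C[N:6](O)[CH:2](N)[C:7](O)(O)[OH:8]`: C2-N6 and C7-O8 form, C2-O8 and C7-N6 break. In this step a carbon-nitrogen bond forms, a carbon-oxygen bond forms, a carbon-nitrogen bond breaks and a carbon-oxygen bond breaks; the steps of its class, steps that start from one molecule, taken from two public data sets and computed anew, all share this pattern of bonds between the same elements. In the steps of one class the same bonds change and the same ones share an atom; the members have at most 9 non-hydrogen atoms.

Now the reactant, read off the drawing. It's an uncharged open chain, and its two reacting carbons, C2 and C7, are bonded to each other. C7 carries three heteroatoms: two hydroxy oxygens and N6. N6 has three single bonds: to C7, to a methyl group and to a hydroxy group of its own. C2 carries two heteroatoms, an amino nitrogen and O8, plus one hydrogen. O8 is a hydroxy oxygen with its hydrogen on it. Every bond at the reacting atoms is drawn single, in reactant and product alike. The reacting atoms are C2, N6, C7 and O8, and at the saddle point they form a ring of four atoms, running C2, N6, C7, O8 and back to C2. The product is an uncharged isomer of the reactant. New in it: C2 bears N6 beside its amino group and hydrogen, which gives that carbon two nitrogens, and C7 bears O8 beside its two hydroxy groups, which gives it three hydroxy groups.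

B3LYP-D3(BJ)/def2-SVP for energies, geometries and harmonic frequencies alike, an ideal gas at 298.15 K and 1 atm; in this class one molecule passes through the saddle point, and barriers count from the minimum at the reactant end of the path. The Gibbs free energy of activation is the electronic barrier plus the changes in zero-point energy and thermal enthalpy, plus the entropy term, which is minus the temperature times the change in entropy. For this step the calculation gives 82.6 kcal/mol in electronic energy and 76.8 kcal/mol in free energy: its correction is -5.8 kcal/mol. One molecule keeps its translation and nearly all its rotation: the entropy term alone comes to -0.8 kcal/mol. Among 104 steps of this class the correction runs from -5.5 kcal/mol to -2.4 kcal/mol in four cases of five, with -4.1 kcal/mol as its median; the step told here lies under that range. The rule to carry over: electronic barrier less 4.1 kcal/mol gives the barrier in free energy, within 1.7 kcal/mol for at least four in five counted steps. 82.6 kcal/mol less 4.1 kcal/mol leaves 78.5 kcal/mol; computed: 76.8 kcal/mol; the gap, 1.7 kcal/mol, lies inside the margin; the margin is the longer of that range's two sides from the median, so a step beyond the end nearer the median can still lie inside it.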